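The reactant `C/[CH:1]=[C:3](N)\[C:6]([OH:8])=[CH:9]/N` is a chain of four conjugated carbons. The two inner carbons, C3 and C6, bear an amino group and a hydroxyl group. The two outer carbons, C1 and C9, bear a methyl group and a second amino group. With labels for the ring closure it reads `C/[CH:1]=[C:3](N)\[C:6](O)=[CH:9]/N`.

Two rearrangements are open to this skeleton. In channel 1, written `C/C=[C:3](N)\[C:6]([OH:8])=[CH:9]/N>>[H]/[O+:8]=[C-:6]/[CH:9](N)/[C:3](N)=C\C`, C3-C9 forms and C6-C3 breaks. The vinyl fragment that holds C3 is bonded to C6 in the reactant and to C9 in the product. In the product `[H]/[O+:8]=[C-:6]/[CH:9](N)/[C:3](N)=C\C` C6 keeps the hydroxyl oxygen O8 and C9 as its only neighbours, and it is drawn with a formal negative charge beside a formal positive charge on O8. In channel 2, written `C/[CH:1]=[C:3](N)\[C:6](O)=[CH:9]/N>>C[CH:1]1[CH:9](N)[C:6](O)=[C:3]1N`, C9-C1 forms and a ring closes. C6-C9 drops to a single bond, C3-C1 drops to a single bond, and C6-C3 rises to a double bond. The product `CC1C(N)=C(O)C1N` is a four-membered carbon ring whose one double bond carries the amino and the hydroxyl group.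

The forecaster reasoned that the ring closure would ask the two chain ends to twist toward each other. It reasoned that the bonds would merely shift around a cycle of four carbons, and that no charge would have to be separated. For channel 1 the forecaster pictured the carbon left behind as a divalent centre that would be supported only by lone-pair donation from oxygen. The forecaster argued that cutting a conjugated carbon-carbon bond while creating such a centre should be the more demanding task, and that the product should itself lie high. The forecaster expected that channel 2 would have the lower barrier, and that the gap between the two would be wide.

On conventions: unless something else is named, an energy here is an electronic energy at B3LYP-D3/TZVP in the gas phase, and a barrier is counted from the reactant as the data set optimised it on its own. The energies are the RGD1 data set's own, at B3LYP-D3/TZVP; the set assigned each saddle point to its reaction with a trained classifier and reports no path followed from any of them at a DFT level; bond orders and charges are ours, at B3LYP-D3(BJ)/def2-SVP on the data set's geometries. As for the ranking of the two barriers, the blind forecast that channel 2 would have the lower barrier holds: the barrier in electronic energy at B3LYP-D3/TZVP in the gas phase (above the reactant as the data set optimised it on its own) on channel 2, 45.4 kcal/mol, is lower than that on channel 1, 65.9 kcal/mol. For the size of the difference, the blind forecast of 25.0 kcal/mol for the gap by which channel 2 would lie below the other, both barriers taken in electronic energy at B3LYP-D3/TZVP in the gas phase (above the reactant as the data set optimised it on its own), came out 4.5 kcal/mol too large.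

Now the saddle points themselves. In channel 1 the atoms C3, C6 and C9 form a ring of three, with O8 outside it. The optimised geometry has 1.80 Å for C3-C9 and 1.85 Å for C6-C3 at the transition state of channel 1. For what follows, the charges are IAO charges and the bond orders are of Wiberg's kind, in the IAO basis, at B3LYP-D3(BJ)/def2-SVP on the data set's geometries. On the two skeletal bonds: at the transition state of channel 1, C3-C9 and C6-C3 are about equally far along. The triangle carries -0.15 e on C6 at the transition state of channel 1, 0.10 e on C3 and 0.03 e on C9. In channel 2 the reacting atoms C1, C3, C6 and C9 form a ring of four. The calculation finds C9-C1 at 2.32 Å at the transition state of channel 2, with -0.04 e on C9 and -0.20 e on C1. On the position of each saddle point between its two sides, the transition state is central in both channels.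

The product sides come next: the reaction energy in electronic energy at B3LYP-D3/TZVP in the gas phase (between the molecules of the two sides, each as the data set optimised it on its own) on channel 2, 7.6 kcal/mol, is lower than that on channel 1, 44.6 kcal/mol. For the barriers, channel 2 has the lower barrier of the two channels told here. In numbers, the barrier in electronic energy at B3LYP-D3/TZVP in the gas phase (above the reactant as the data set optimised it on its own) of channel 2 lies 20.5 kcal/mol below that of channel 1.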